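The molecule is built from a benzene ring fused to a six-membered ring, with a pyrazole on that second ring and a bromophenyl ring on the pyrazole, and you asked what the end ring does and what that costs: `c1(cc(C)c2c(C(=O)N[C@@H]([NH:3]2)[c:8]2c[nH][n:5][c:2]2-[c:6]2[cH:9]ccc[c:4]2[Br:7])c1)Cl`.

The fused benzene ring carries a methyl group and a chlorine. Its partner ring runs through N3, a branched carbon, a second nitrogen with its hydrogen and a carbonyl carbon, and back into the benzene ring. The branched carbon bonds to C8 of the pyrazole. Beside C8 stands C2, and a single bond joins C2 to C6 of the bromophenyl ring. The energies and geometries are those of OrbMol v2 (a neural network potential). That bond C2-C6 is the moving part, and everything else in the drawing rides along on one side of it or the other. The step is the passage of two joined aromatic rings through one plane.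

Now read the edges of both rings. Next to the axis, C4 bears a bromine, C9 bears a hydrogen, C8 bears a branched alkyl carbon and N5 is bare. The branched carbon on C8 is the atom holding N3, and the hydrogen on C9 is called H9, which gives us the pair to watch on that side. The bromine on C4 carries the label Br7.

The drawing leaves several questions open. Which atoms have to pass which? How far do the ring planes swing? How near do the atoms come at the top of the path? Does the bond C2-C6 itself change, and does the angle at C6 open? How much energy does the passage take?

Take the path in order. Going through the plane brings C8 past C9 and N5 past C4. The angle between the two ring planes moves from about 85° through 0° in the transition state to about 90°. The torsion C8-C2-C6-C4 is 179° in the transition structure.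

Now the atoms on each edge. At the saddle point, where C8 meets C9, N3···H9 is down to 2.31 Å. Where N5 passes C4, the nearest approach is N5···Br7 at 2.96 Å.

Then the axis and the angle at C6. C2-C6 passes from 1.48 Å before the turn to 1.49 Å at the transition state and to 1.48 Å after the turn. The angle C2-C6-C4 runs from 122° before the turn to 126° at the transition state and to 122° after the turn. The potential was fitted to ωB97M-V in def2-TZVPD.

That leaves the energies. Gas-phase electronic energy is meant, counted from the starting form. The path passes over a saddle point 8.8 kcal/mol above the start. One starting conformer lies behind the barrier. From the far side, the same saddle point takes 7.5 kcal/mol for the reverse step. The second minimum sits 1.3 kcal/mol above the first. Only this passage was computed, not the one that brings C8 past C4.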